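Which bonds have to be made and broken in `Cc1ccc([C:1]2=[C:4](C(F)(F)F)[CH2:3][C:7](=[O:6])[CH2:9]2)cc1>>Cc1ccc([C:1]([C:4](C(F)(F)F)=[CH2:3])=[CH2:9])cc1.[C-:7]#[O+:6]`? C3-C7 and C9-C7 break. These are the two ring bonds at the carbonyl carbon C7.

The step drawn here, read from left to right, is a cheletropic loss of carbon monoxide from a cyclic ketone to a diene.

What is the starting molecule? The ketone `Cc1ccc([C:1]2=[C:4](C(F)(F)F)[CH2:3][C:7](=[O:6])[CH2:9]2)cc1` has a ring of five carbon atoms, C1, C4, C3, C7 and C9 in that order, with C9 closing the ring onto C1. C7 is the ketone carbon and carries O6. C3 and C9 are the two methylene groups on either side of it. C1 and C4 are joined by the ring's carbon-carbon double bond.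

What sits on or next to the reacting atoms? C1 carries a para-methylphenyl group and C4 carries a trifluoromethyl group. Each of these groups stands one atom away from a carbon that parts from C7: C1 is bonded to C9, and C4 is bonded to C3. C3 and C9 themselves bear only hydrogen besides their ring neighbours. The two methylene groups therefore differ in what lies next to them: C3 is bonded to the carbon with the trifluoromethyl group, and C9 to the carbon with the para-methylphenyl group.

What becomes of the carbon skeleton? With C7 gone, a chain of four carbons remains, C3, C4, C1 and C9, and this chain is the diene `[CH2:9]=[C:1]([C:4](=[CH2:3])C(F)(F)F)c1ccc(C)cc1`. C3-C4 rises to a double bond, C1-C9 rises to a double bond, and C4-C1 drops to a single bond. Each of these three bonds joins atoms already bonded in the ketone, and no bond forms between atoms that were apart. C3 and C9 are now the methylene ends of the diene, and its two inner carbons, C4 and C1, still carry the trifluoromethyl and para-methylphenyl groups.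

What becomes of the remaining fragment? C7 departs with O6 as carbon monoxide, `[C-:7]#[O+:6]`. The link between these two atoms is drawn double in the ketone and triple in the product, with a formal minus charge on C7 and a formal plus charge on O6. One molecule thus gives two.

Two questions stand open for the path of this step. How high is the climb to the saddle point, and how far have the two breaking bonds come there?

Counted from the minimum at the reactant end of the path, the energies are electronic, at B3LYP-D3(BJ)/def2-SVP in the gas phase; how far a bond has come is measured by the share made of its change in Wiberg bond order from end to end of the path. The barrier comes to 55.8 kcal/mol, the reaction energy to +30.7 kcal/mol. The saddle point in numbers: C3-C7 2.12 Å (bond order 0.40) and C9-C7 2.13 Å (bond order 0.40). The 389 steps of its class, computed alike, have a median of 58% for how far the two breaking bonds have come at the saddle point, and eight of ten lie between 56% and 60%; here it is 58% on the mean: this step lies inside that span. Halved at the median of their reaction energies, +28.9 kcal/mol, these steps show a median of 57% at the saddle points of the less uphill half and of 58% in the other half: within a point of each other: in this class the two halves do not part; this step is of the more uphill half. Beside two other classes computed alike, from the most downhill on, each with its median reaction energy and the median of how far the bonds have come at its saddle points: 207 steps of the kind an addition of a singlet carbene to an alkyne (a cyclopropene forms): -55.8 kcal/mol, 27%; 507 steps of the kind a 1,3-dipolar cycloaddition of an azide to an alkene: -20.3 kcal/mol, 35%; this step's own class, 389 steps: +28.9 kcal/mol, 58%. Within 2 points of the median of this step's class: there lie eight of ten or more of its steps, and so much a next step of the class has to allow for. With the geometries unchanged, a better level, ωB97M-V/def2-TZVP, gives this step a reaction energy of +25.0 kcal/mol. At ωB97M-V/def2-TZVP the median reaction energy for this step's class would be about +25 kcal/mol in place of +28.9 kcal/mol.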